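`C[C:3]#[N+:9][CH2-:8].C/[CH:1]=[CH:6]/CC#N>>C[C:3]1=[N:9][CH2:8][C@@H:1](C)[C@@H:6]1CC#N`

`C[C:3]#[N+:9][CH2-:8].C/[CH:1]=[CH:6]/C1OCCO1>>C[C:3]1=[N:9][CH2:8][C@H:1](C)[C@H:6]1C1OCCO1`

Each of the two reactions drawn here, read from left to right, is a 1,3-dipolar cycloaddition of a nitrile ylide to an alkene.

Same in both, the cyanomethyl member and the 1,3-dioxolan-2-yl member: the nitrile ylide `[CH2-:8][N+:9]#[C:3]C`. It has a methyl group on C3, a triple bond from C3 to N9 as drawn, the positive charge on N9, and the negative charge on the methylene end, C8. The alkene partner also shares its core: a trans double bond between C1 and C6, with a methyl group on C1. Bond changes, for both members: C3-C6 forms and C8-C1 forms. That makes two new bonds, and nothing is drawn as breaking. C6-C1 drops to a single bond. The carbon-nitrogen triple bond of the ylide is drawn as a double bond in the product.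

The one group that is changed sits on C6, an atom that gains a bond. The cyanomethyl member carries a methylene with a cyano group there. The 1,3-dioxolan-2-yl member carries a five-membered ring with two oxygens, attached through the carbon between them.

Each product is a five-membered ring of four carbons and one nitrogen, with a carbon-nitrogen double bond. Going round it: C3, N9, C8, C1, C6. The ring carries the methyl group from the ylide, the methyl group from the alkene and the changed group.

Two barriers that lie 1.0 kcal/mol or less apart count as too close to call; the numbers compared are barriers at B3LYP-D3(BJ)/def2-SVP in the gas phase; one set of geometries, from B3LYP-D3(BJ)/def2-SVP, serves both kinds of energy, and the harmonic frequencies come from there too; the two barriers have the same kind of zero: the separated molecules; to get the zero-point-corrected energy, the harmonic vibrations' zero-point energy is added to the electronic energy.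

In electronic energy the calculation gives 3.0 kcal/mol for the cyanomethyl member and 2.1 kcal/mol for the 1,3-dioxolan-2-yl member: the two lie 0.9 kcal/mol apart, too close to call.

The cyanomethyl member's barrier stands at 4.1 kcal/mol and the 1,3-dioxolan-2-yl member's at 2.9 kcal/mol in the zero-point-corrected energy: the two lie 1.2 kcal/mol apart, and the 1,3-dioxolan-2-yl member has the lower barrier.

The cyanomethyl member's barrier moves by +1.1 kcal/mol from electronic energy to the zero-point-corrected energy, the 1,3-dioxolan-2-yl member's by +0.8 kcal/mol; the gap between the two, counted as the 1,3-dioxolan-2-yl member's barrier less the cyanomethyl member's, changes from -0.9 kcal/mol to -1.2 kcal/mol, by 0.3 kcal/mol.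

With 128 pairs of 130 reactions of this class counted, by size, the median move is 1.3 kcal/mol for a barrier and 0.2 kcal/mol for a gap, and eight gaps of ten move by 0.4 kcal/mol or less; 94 of the pairs have a gap that is called in electronic energy: in the zero-point-corrected energy the order is kept in 93 of these, turned round in none and too close to call in 1; this pair is among those counted.

With a further pair of the class in view, the estimate of the gap in the zero-point-corrected energy is the gap in electronic energy, to within 0.4 kcal/mol in eight cases of ten; a barrier by itself moves by 1.3 kcal/mol in the median, at least twice as far as a gap (0.2 kcal/mol); what is counted is what the change of the kind of energy does to a pair's gap, not the error of the harmonic treatment.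

With 0.3 kcal/mol, the move of this pair's gap lies within the allowance of 0.4 kcal/mol; in electronic energy the two are too close to call; in the zero-point-corrected energy the 1,3-dioxolan-2-yl member has the lower barrier.

How often such an estimate holds was counted on some computed cases of the class; for further cases it may hold less often.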